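Student: What happens, bond by bond, when this trifluoroacetyl ring meets the alkyne?

Tutor: Let us read the drawing, `O=C(C(F)(F)F)[c:7]1nc[cH:4][n:8][n:2]1.CC(C)C[C:3]#[CH:1]>>CC(C)C[c:3]1[cH:4]cn[c:7](C(=O)C(F)(F)F)[cH:1]1.[N:8]#[N:2]`, one atom at a time. The ring of the left-hand partner has six members, three carbons and three nitrogens. C7 carries the trifluoroacetyl group, a ketone carbon with a trifluoromethyl group on it, and its ring neighbours are N2 and an unlabelled nitrogen. C4, straight across the ring from C7, carries a hydrogen, and its ring neighbours are N8 and an unlabelled carbon. N2 and N8 are bonded to each other, and they make up one side of the ring between C7 and C4. In the alkyne, C1 is the end that carries a hydrogen, and C3 carries the isobutyl group through its methylene end.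

Now compare the right-hand side. Two new bonds form, C7-C1 and C4-C3, and two bonds break, C7-N2 and N8-C4. N2 and N8 leave the ring as dinitrogen. The new six-membered ring holds C7, C1, C3 and C4, plus the carbon and the nitrogen that stood between C4 and C7 in the old ring. The trifluoroacetyl group remains on C7, and the isobutyl group remains on C3.

The step drawn here, read from left to right, is a Diels-Alder reaction of a triazine or pyridazine with an alkyne in which dinitrogen leaves in the same kinetic step. From the saddle point the path followed at this level leads down to the aromatic ring and dinitrogen and passes the bicyclic adduct's geometry without stopping at a minimum.

Now for the path itself. Unless the sentence names something else, read every energy as electronic energy at B3LYP-D3(BJ)/def2-SVP in the gas phase and every barrier as measured from the complex of the two partners. The bond orders are of Wiberg's kind, in the IAO basis. Take the pairs C7 and C1, C4 and C3, and also the ring bonds at C7 and C4: the point at 1% of the stretch of the path in which the bonds change has an electronic energy at B3LYP-D3(BJ)/def2-SVP in the gas phase of 18.6 kcal/mol above the complex of the two partners, with 2.48 Å for C7-C1 (bond order 0.09), 2.52 Å for C4-C3 (0.09), 1.35 Å for C7-N2 (1.35), 1.34 Å for N8-C4 (1.42).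

Where does the transition state lie? The transition state comes at 18% of the stretch of the path in which the bonds change. How high is it? The saddle point has a barrier of 25.6 kcal/mol at B3LYP-D3(BJ)/def2-SVP in the gas phase, in electronic energy, above the complex of the two partners. Beside it stands a barrier of 26.5 kcal/mol at ωB97M-V/def2-TZVP//B3LYP-D3(BJ)/def2-SVP in the gas phase, in electronic energy, above the complex of the two partners.

How far have the four bonds come at that saddle point? The four forming and breaking bonds have made 20% of their change in bond order at the transition state, on average: by that measure (under 40% early, over 60% late) it is early; where it lies on the way, in per cent of the stretch, is another measure.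

Do the bonds change together or one after the other? Along the path C7-C1 and C4-C3 change together. At the transition state, C7-C1 and C4-C3 are about equally far along, and C7-N2 and N8-C4 are about equally far along at the transition state.

Where along the stretch does each new bond reach its midpoint? C7-C1 is half changed at 32% of the stretch of the path in which the bonds change, and C4-C3 is half changed at 33% of that stretch. And each bond that breaks? C7-N2 is half changed at 60% of that stretch, and N8-C4 is half changed at 65% of that stretch. Setting the two kinds of bond side by side, along the path C7-N2 lags behind C7-C1, and along the path C4-C3 changes before N8-C4. The path runs in two stages through a single transition state, with no minimum between them.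

Return to the same four bonds, C7-C1, C4-C3, C7-N2 and N8-C4: the point at 100% of the stretch of the path in which the bonds change has an electronic energy at B3LYP-D3(BJ)/def2-SVP in the gas phase of 62.1 kcal/mol below the complex of the two partners, with 1.42 Å for C7-C1 (bond order 1.31), 1.42 Å for C4-C3 (1.32), 2.35 Å for C7-N2 (0.07), 2.31 Å for N8-C4 (0.08). The path goes on beyond the point at 100% of that stretch: the energy there is still 38.7 kcal/mol above the minimum at the product end of the path. The step has a reaction energy of -100.8 kcal/mol at B3LYP-D3(BJ)/def2-SVP in the gas phase, in electronic energy, between the minima at the two ends of the path.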